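`CC(C)(Br)[C:8]#[CH:5].C[BH:7]C>>CC(C)(Br)/[CH:8]=[CH:5]/[B:7](C)C`

`CC(C)(F)[C:8]#[CH:5].C[BH:7]C>>CC(C)(F)/[CH:8]=[CH:5]/[B:7](C)C`

One class holds both reactions shown: taken from left to right as drawn, either one is a hydroboration of an alkyne by a free monomeric borane, boron and hydrogen adding to one side over four centres.

In both the bromo member and the fluoro member, the left-hand side holds two molecules: dimethylborane, whose boron atom B7 carries the hydrogen H7, and a terminal alkyne, with the end carbon C5 joined to C8 by a triple bond. The right-hand side of each holds one molecule, which contains every atom of those two. The bonds C5-B7 and C8-H7 are new on that side, and the bond B7-H7 is gone. C5-C8 is drawn triple on the left-hand side and double on the right-hand side. The one group changed is the halogen atom: bromine in the bromo member, fluorine in the fluoro member. It is bonded to a tertiary carbon attached to C8, and it stands two bonds from C8 and three from C5 on each side of each reaction.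

Reactants and products keep the structures optimised at B3LYP-D3(BJ)/def2-SVP, where their harmonic frequencies are computed as well; the level B3LYP-D3(BJ)/def2-SVP and the gas phase are common to the four reaction energies; lower means more negative or less positive, and a lower member is named only where the two differ by more than 1.0 kcal/mol; a reaction energy is, for both members, the difference between the separate, relaxed molecules of the two sides, left-hand side subtracted from right-hand side; in the free energies the temperature is 298.15 K and each molecule is an ideal gas at 1 atm; both reactions join two molecules into one; the entropy lost with the free motion of two molecules enters only the free energy, with a plus sign.

In electronic energy the reaction energy of the bromo member is -56.8 kcal/mol and that of the fluoro member -57.5 kcal/mol; with a difference of 0.7 kcal/mol no lower member is named.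

For the reaction energy in free energy the calculation returns -40.9 kcal/mol for the bromo member and -42.3 kcal/mol for the fluoro member; the difference comes to 1.4 kcal/mol, and the lower value belongs to the fluoro member.

The fluoro member's reaction energy less the bromo member's equals the energy of an exchange on paper, in which the fluoro member's reaction runs forwards and the bromo member's backwards.

The bromo member's reaction energy shifts by +15.9 kcal/mol between electronic energy and free energy; the fluoro member's shifts by +15.2 kcal/mol; the difference reads -0.7 kcal/mol in electronic energy and -1.4 kcal/mol in free energy and so changes by 0.7 kcal/mol.

In this class, where 75 pairs of 50 reactions are counted, a pair's difference changes by a median of 0.5 kcal/mol, against 15.7 kcal/mol for a reaction energy alone, both as sizes; in eight pairs out of ten the change is 0.8 kcal/mol or less; of 50 pairs with a lower member in electronic energy, that member is still the lower in free energy in 47, the other one in none, and the call is too close in 3; the pairs counted for the class include this pair.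

On a further pair from this class, take the difference in free energy to be its value in electronic energy: within 0.8 kcal/mol of that value eight times out of ten; of the 50 ranked pairs the ranking survives in 47; a difference changes by 0.5 kcal/mol in the median, a reaction energy on its own shifts by 15.7 kcal/mol: at least twice as much; agreement between the two settings is counted; the accuracy of the harmonic treatment is a separate matter.

In this pair the difference changes by 0.7 kcal/mol, within the rule's 0.8 kcal/mol; the call is too close in electronic energy; in free energy the lower reaction energy belongs to the fluoro member.

How often such an estimate holds was counted on some computed cases of the class; for further cases it may hold less often.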